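Notes to self on the fluorodiene plus bromoenone cycloaddition. What the forecaster could see: the two drawn reactants, the drawn product, the list of bonds that change, and the method to be used. What it could not see: any energy, any length, any bond order from the calculation.

The structures, then. Partner A is `[CH2:7]=[CH:3][C:2](=[CH2:5])F`, which bears C2, C3, C5 and C7, and partner B is `O=C1CC[CH:9]=[C:6]1Br`, which bears C6 and C9. The whole step is `F[C:2]([CH:3]=[CH2:7])=[CH2:5].O=C1CC[CH:9]=[C:6]1Br>>O=C1CC[C@H:9]2[CH2:7][CH:3]=[C:2](F)[CH2:5][C@@:6]12Br`. Reading the drawing: fluorine stands on C2, and C5 and C7 are the two methylene ends of the four-carbon chain. In the five-membered ring, C6 carries bromine and is joined to the carbonyl carbon, while C9 carries a hydrogen. C7-C9 forms and C5-C6 forms. C3-C2 rises to a double bond. C7-C3 drops to a single bond, and the same goes for C2-C5 and for C9-C6. The reacting atoms make a ring of six atoms at the transition state, and the path is endo.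

Now the forecast. The forecaster reasoned that the carbonyl group pulls electron density away from C9, so C7 should reach C9 readily. It expected the C7-C9 distance at the transition state to be the shorter of the two. The forecaster argued that C6 already bears bromine and the carbonyl carbon and becomes quaternary, so approach there should be the harder one. It thought that the lone pairs of fluorine would push some density toward C5, but that this would not even out the two bonds. For the barrier, the forecaster pictured an unsubstituted diene and a cyclic enone as a baseline. It expected bromine on C6 to add cost and fluorine to weaken the diene a bit, and it thought that the endo arrangement would give back only part of that. The guessed barrier should therefore lie above the baseline. As for the look of the transition state, the forecaster judged it central.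

On to the geometry, bond by bond. The optimised saddle point has C7-C9 measuring 2.02 Å at the transition state. On this bond, the forecast of 2.15 Å for C7-C9 was 0.13 Å too long, which counts as a hit. The other new bond appears with C5-C6 measuring 2.51 Å. The forecast of 2.55 Å for C5-C6 was 0.04 Å too long, which counts as a hit.

A word on definitions for what comes next: by bond order is meant the Wiberg bond order in the IAO basis, by charge the IAO charge, at B3LYP-D3(BJ)/def2-SVP. For the bond to C9, C7-C9 has made 49% of its change in bond order at the transition state, and for the bond to C6, C5-C6 has made 24% of its change in bond order. On average the two forming bonds stand at 37% of their change in bond order. Regarding where the saddle point lies on the path, the blind forecast that the transition state would be central does not hold: this is an early transition state.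

Convention for the energy: what follows is electronic energy at ωB97M-V/def2-TZVP on geometries from B3LYP-D3(BJ)/def2-SVP in the gas phase wherever nothing else is named, with each barrier counted from the separated molecules. The calculation gives a 20.8 kcal/mol barrier in electronic energy above the separated molecules at ωB97M-V/def2-TZVP//B3LYP-D3(BJ)/def2-SVP in the gas phase. Set against that number, the blind forecast of 25.0 kcal/mol for the barrier in electronic energy above the separated molecules at ωB97M-V/def2-TZVP//B3LYP-D3(BJ)/def2-SVP in the gas phase was 4.2 kcal/mol too high.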